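The reactant `CCC(=O)[C:3]1=[C:9](c2ccccc2)[O:7][C:5](=[O:2])[C:1]1=[O:8]` is a five-membered ring with one oxygen atom in it. A phenyl group sits on C9 and a propanoyl group on C3, and a double bond joins these two ring carbons. The ring oxygen O7 links C9 to C5. C5 carries the carbonyl oxygen O2, and its ring neighbour C1 carries the carbonyl oxygen O8. C1 closes the ring by its bond to C3. The two carbonyl carbons thus stand side by side, and C5 sits between O7 and C1.

The products are `CCC(=O)[C:3](=[C:1]=[O:8])[C:9](=[O:7])c1ccccc1` and carbon monoxide, `[C-:5]#[O+:2]`. Reading across the arrow, two bonds break, O7-C5 and C5-C1, and none forms. C5 leaves with O2, and C5-O2 rises to a triple bond. O7-C9 rises to a double bond, which gives a benzoyl carbonyl at C9. C1-C3 rises to a double bond, which gives the ketene unit with O8, and C3-C9 drops to a single bond. The propanoyl group stays on C3 throughout.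

From the structures alone, one would expect the two breaking bonds to differ. The forecaster reasoned that a bond between two carbonyl carbons would be intrinsically weak. It argued that O7-C5 would resist stretching through lone-pair donation from the oxygen. The forecaster expected C5-C1 to lengthen first, and it expected O7-C5 to let go only afterwards. The forecaster concluded that the path would run in one stage. The transition state should then sit past the midpoint, with the carbon-carbon bond largely broken before the carbon-oxygen bond yielded. The forecaster judged that the extrusion would be accessible but not facile.

The calculation follows this step from the reactant end to the product end. Unless something else is named, an energy here is an electronic energy at B3LYP-D3(BJ)/def2-SVP in the gas phase, and a barrier is counted from the minimum at the reactant end of the path. The charges are IAO charges and the bond orders are of Wiberg's kind, in the IAO basis. What there is to look at in the molecule is the pair of bonds that hold C5 in the ring: at 2% of the stretch of the path in which the bonds change the electronic energy at B3LYP-D3(BJ)/def2-SVP in the gas phase is 9.3 kcal/mol above the minimum at the reactant end of the path, with O7-C5 at 1.47 Å (bond order 0.87), C5-C1 at 1.61 Å (0.84).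

Where along this stretch does the saddle point lie? The transition state lies at 49% of the stretch of the path in which the bonds change. A second measure is how far the bonds have come: the blind forecast that the transition state would be late holds: judged by how far the bond changes have come, the transition state is late.

How high is that point on the energy profile? The calculation finds for this step a barrier in electronic energy above the minimum at the reactant end of the path at B3LYP-D3(BJ)/def2-SVP in the gas phase that comes to 32.8 kcal/mol. Beside it stands a barrier in electronic energy above the minimum at the reactant end of the path at ωB97M-V/def2-TZVP//B3LYP-D3(BJ)/def2-SVP in the gas phase that comes to 29.0 kcal/mol. On the height of the climb, the blind forecast of 31.0 kcal/mol for the barrier in electronic energy above the minimum at the reactant end of the path at B3LYP-D3(BJ)/def2-SVP in the gas phase was 1.8 kcal/mol too low, which counts as a hit.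

Do the two ring bonds change together or one after the other? O7-C5 reaches half of its change at 25% of the stretch of the path in which the bonds change, and C5-C1 reaches half of its change at 42% of that stretch. The same pair can be read at the saddle point: O7-C5 is further along than C5-C1 at the transition state. The sequence of the two: the blind forecast that C5-C1 would change before O7-C5 along the path does not hold: along the path C5-C1 lags behind O7-C5.

The forecast that the path would run in one stage holds: the path has a single stage.

Then the departing carbon monoxide comes into view, with the two bonds that held it: at 97% of the stretch of the path in which the bonds change the electronic energy at B3LYP-D3(BJ)/def2-SVP in the gas phase is 27.5 kcal/mol above the minimum at the reactant end of the path, with O7-C5 at 2.51 Å (bond order 0.06), C5-C1 at 2.69 Å (0.05).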